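How high is the barrier of the step `C[C:3]1=[C:7](Br)[C@H:8]2CC[C@@H:2]1[C:4]2=[O:6]>>C[C:3]1=[CH:2]CC[CH:8]=[C:7]1Br.[C-:4]#[O+:6]`, and what does that one number depend on?

The methyl group sits on C3 and the bromine on C7, the two ends of the ring double bond. C3 is bonded to C2 and C7 to C8, and C2 and C8 are both bonded to the carbonyl carbon C4, which carries O6. Two methylene groups also link C2 and C8, and with C3 and C7 these atoms make up a six-membered ring that C4 bridges. C8-C4 and C2-C4 break, so C4 leaves with O6 as carbon monoxide; C8-C7 and C3-C2 rise to double bonds, C4-O6 rises to a triple bond, and C7-C3 drops to a single bond. The step drawn here, read from left to right, is a cheletropic loss of carbon monoxide from a cyclic ketone to a diene.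

The forecaster judged the angles at the carbonyl carbon to be pinched in the one-carbon bridge. It reasoned that both ring bonds to C4 would weaken at once as the new double bonds formed in conjugation with each other. The forecaster thought the methyl group and the bromine mere spectators. The forecaster expected a low barrier from the release of that bridge and a symmetry-allowed concerted course. It expected a strongly downhill reaction too, since release of the bridge, the conjugated diene and the carbon monoxide triple bond should all reinforce one another.

To put numbers on this, energies are given in electronic energy at ωB97M-V/def2-TZVP//B3LYP-D3(BJ)/def2-SVP in the gas phase, unless something else is named, and a barrier is counted from the reactant at its lowest located minimum. Here the calculation finds a barrier in electronic energy above the reactant at its lowest located minimum at ωB97M-V/def2-TZVP//B3LYP-D3(BJ)/def2-SVP in the gas phase that comes to 38.7 kcal/mol. The blind forecast of 14.0 kcal/mol for the barrier in electronic energy above the reactant at its lowest located minimum at ωB97M-V/def2-TZVP//B3LYP-D3(BJ)/def2-SVP in the gas phase lies 24.7 kcal/mol under the calculated value.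

The next question is where the count begins. The minimum at the reactant end of the path is a starting point of its own, and from it the calculation has a barrier in electronic energy above the minimum at the reactant end of the path at ωB97M-V/def2-TZVP//B3LYP-D3(BJ)/def2-SVP in the gas phase that comes to 38.7 kcal/mol.

The level of theory comes next: with the saddle point and the minima on both sides kept as optimised at B3LYP-D3(BJ)/def2-SVP, the barrier in electronic energy above the reactant at its lowest located minimum in the gas phase comes to 35.6 kcal/mol at B3LYP-D3(BJ)/def2-SVP, 34.8 kcal/mol at B3LYP/6-31G(d), 34.0 kcal/mol at B3LYP-D3(BJ)/6-31G(d), 36.1 kcal/mol at M06-2X/def2-TZVP and 38.7 kcal/mol at ωB97M-V/def2-TZVP. Each of the other levels can be set against the level of the geometry. Going from B3LYP-D3(BJ)/def2-SVP to B3LYP/6-31G(d)//B3LYP-D3(BJ)/def2-SVP, in electronic energy in the gas phase, moves the barrier, counted from the reactant at its lowest located minimum, by 0.8 kcal/mol, which counts as about the same, and going from B3LYP-D3(BJ)/def2-SVP to B3LYP-D3(BJ)/6-31G(d)//B3LYP-D3(BJ)/def2-SVP, in electronic energy in the gas phase, lowers the barrier, counted from the reactant at its lowest located minimum, by 1.6 kcal/mol. Going from B3LYP-D3(BJ)/def2-SVP to M06-2X/def2-TZVP//B3LYP-D3(BJ)/def2-SVP, in electronic energy in the gas phase, moves the barrier, counted from the reactant at its lowest located minimum, by 0.5 kcal/mol, which counts as about the same.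

Two solvents remain, each in two continuum models. Going from the gas phase to a conductor-like polarizable continuum model of acetonitrile at B3LYP-D3(BJ)/def2-SVP, in electronic energy, raises the barrier, counted from the reactant at its lowest located minimum, by 1.7 kcal/mol, and going from the gas phase to the SMD (solvation model based on density) continuum model of acetonitrile at B3LYP-D3(BJ)/def2-SVP, in electronic energy, raises the barrier, counted from the reactant at its lowest located minimum, by 2.8 kcal/mol. Going from the gas phase to a conductor-like polarizable continuum model of toluene at B3LYP-D3(BJ)/def2-SVP, in electronic energy, moves the barrier, counted from the reactant at its lowest located minimum, by 0.9 kcal/mol, which counts as about the same, and going from the gas phase to the SMD (solvation model based on density) continuum model of toluene at B3LYP-D3(BJ)/def2-SVP, in electronic energy, raises the barrier, counted from the reactant at its lowest located minimum, by 2.1 kcal/mol.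

The path closes with a reaction energy of 6.6 kcal/mol in electronic energy between the minima at the two ends of the path at ωB97M-V/def2-TZVP//B3LYP-D3(BJ)/def2-SVP in the gas phase. Beside it stands a reaction energy of 8.7 kcal/mol in electronic energy between the minima at the two ends of the path at B3LYP-D3(BJ)/def2-SVP in the gas phase. The step also has a reaction energy of 9.0 kcal/mol in electronic energy between the separate, relaxed molecules of the two sides at ωB97M-V/def2-TZVP//B3LYP-D3(BJ)/def2-SVP in the gas phase. The blind forecast of -28.0 kcal/mol for the reaction energy in electronic energy between the separate, relaxed molecules of the two sides at ωB97M-V/def2-TZVP//B3LYP-D3(BJ)/def2-SVP in the gas phase lies 37.0 kcal/mol under the calculated value.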